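A bench chemist looks at this pair and sees a plain primary amine next to a small molecule with a nitrogen-nitrogen double bond. Start at the reactant end of the path, where nothing has changed yet: two molecules, the amine `CC(C)CN` and `[H]/N=N/[H]`, with one hydrogen on each of its two nitrogens. The reaction as drawn is `CC(C)C[NH2:2].[H]/[N:4]=[N:1]/[H]>>CC(C)C[NH:2][NH:1][NH2:4]`.

Read the labels with care. N2 is the amine nitrogen, the one attached to the carbon chain, and it carries H2, the hydrogen that has to move. N1 and N4 are the two nitrogens of the partner. In the product, `CC(C)C[NH:2][NH:1][NH2:4]`, the three nitrogens stand in a row, N2 joined to N1 and N1 joined to N4, and the former H2 sits on N4.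

The bookkeeping is short. N1-N2 forms. N4-H2 forms. N2-H2 breaks. N1-N4 drops to a single bond. Two bonds form and one breaks, and at the transition state the reacting atoms N2, N1, N4 and H2 form a ring of four atoms. In plain terms, the amine adds across the double bond, its nitrogen going to one end and its hydrogen to the other.

That leaves what a drawing cannot tell you. How high is the climb? Where along the path does the transition state lie? Do N1-N2, N2-H2 and N4-H2 change together, or one after the other?

The numbers need a footing. What follows is electronic energy at B3LYP-D3(BJ)/def2-SVP in the gas phase wherever nothing else is named, with each barrier counted from the complex of the two partners. The bond orders are of Wiberg's kind, in the IAO basis.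

Go straight to the top of the climb, and look at what holds H2 and how N2 is tied to N1. 67% into the stretch of the path in which the bonds change, the electronic energy at B3LYP-D3(BJ)/def2-SVP in the gas phase stands at 61.5 kcal/mol above the complex of the two partners; N4-H2 is 1.57 Å long (bond order 0.30), N1-N2 is 1.58 Å long (0.84), N2-H2 is 1.17 Å long (0.60). The climb comes out as a 61.5 kcal/mol barrier in electronic energy above the complex of the two partners at B3LYP-D3(BJ)/def2-SVP in the gas phase, with a 60.9 kcal/mol barrier in electronic energy above the complex of the two partners at ωB97M-V/def2-TZVP//B3LYP-D3(BJ)/def2-SVP in the gas phase beside it.

Where does that place the transition state? The transition state lies at 67% of the stretch of the path in which the bonds change, and judged by how far the bond changes have come, the transition state is central. Does the path stop anywhere on the way? The path has a single stage.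

Now the sequence, which is what anyone drawing arrows wants to know. Along the path N1-N2 changes before N2-H2, and along the path N4-H2 lags behind N1-N2. Next come the two bonds to the moving hydrogen: do they go as a pair? Along the path N2-H2 and N4-H2 change together. Where does each bond reach its midpoint? N1-N2 reaches half of its change at 44% of the stretch of the path in which the bonds change, N2-H2 reaches half of its change at 73% of that stretch, and N4-H2 reaches half of its change at 73% of that stretch.

Which of the two nitrogens holds H2 at the far edge of that stretch, and what has become of N1-N2? 100% into the stretch of the path in which the bonds change, the electronic energy at B3LYP-D3(BJ)/def2-SVP in the gas phase stands at 17.8 kcal/mol above the complex of the two partners; N4-H2 is 1.03 Å long (bond order 0.86), N1-N2 is 1.52 Å long (0.98), N2-H2 is 1.86 Å long (0.06). At 100% of that stretch the path is not yet at its end: the energy there lies 12.7 kcal/mol above the minimum at the product end of the path. The calculation gives a reaction energy in electronic energy between the minima at the two ends of the path at B3LYP-D3(BJ)/def2-SVP in the gas phase that comes to 5.1 kcal/mol.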